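The forecaster could see the structures and the bonds that change, and it could see no number of the calculation. The drawing is this: `CC[CH-:6][N+:3](C)(C)[CH2:7][CH3:2]>>CC[CH2:6][N:3](C)C.[CH2:7]=[CH2:2]`.

The step drawn here, read from left to right, is an alpha',beta elimination of a free ammonium ylide over five centres, the ylide carbon taking the beta hydrogen, giving an alkene and a tertiary amine.

C6 carries a formal negative charge and an ethyl group. It is bonded to N3, which carries a formal positive charge and two methyl groups. N3 is also bonded to C7, C7 to C2, and C2 holds H2. H2-C6 forms, H2-C2 and C7-N3 break, and C2-C7 rises to a double bond.

What should such a step look like from the structures alone? The forecaster reasoned that the ylide acts as its own base, and that this tied arrangement would raise the barrier above that of a free base. The forecaster argued that the charge separation of the ylide would vanish in the products, so the saddle point should not need to lie close to them. It argued too that cutting a bond to a charged nitrogen while taking a proton from carbon would demand considerable reorganisation. The forecaster thought that the ethyl group on C6 would make the carbanion a stronger base, which would keep the proton transfer in pace with the carbon-nitrogen cleavage. The forecaster concluded that the transition state would be central, and it derived a barrier from these costs. It pictured C7-N3 clearly stretched and H2-C2 substantially lengthened.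

What kind of point does the calculation locate? The optimised transition state has a single imaginary frequency of 228i cm-1, and the atoms of the breaking bonds span an angle H2-C2-C7-N3 of -25° at the transition state.

How far has H2-C2 stretched there? The path opens with an H2-C2 distance of 1.10 Å at the reactant end of the path and arrives at an H2-C2 distance of 1.12 Å at the transition state. The forecast of 1.40 Å for H2-C2 was 0.28 Å too long.

And the bond to nitrogen? The computed path opens with a C7-N3 distance of 1.54 Å at the reactant end of the path and arrives at a C7-N3 distance of 1.91 Å at the transition state. The forecast of 2.05 Å for C7-N3 was 0.14 Å too long, which counts as a hit.

Where does the hydrogen stand relative to C6? The saddle point has an H2-C6 distance of 2.40 Å, and the finished bond comes to an H2-C6 distance of 1.10 Å at the product end of the path.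

How far along is each bond? Charges are IAO charges and bond orders are Wiberg bond orders in the IAO basis, at B3LYP-D3(BJ)/def2-SVP. C7-N3 has made 40% of its change in bond order at the transition state, while H2-C2 has made 4% of its change in bond order. H2-C6 has made 5% of its change in bond order. The proton transfer thus lags behind the carbon-nitrogen cleavage, against the forecast that it would keep pace. The three forming and breaking bonds have made 16% of their change in bond order on average, and the structure carries a synchronicity of 0.28 at the transition state. On the place of the saddle point along the path, the blind forecast that the transition state would be central does not hold: the saddle point is early.

Which bonds carry the motion across it? C7-N3 makes up 78% of the stretching of the three forming and breaking bonds in the imaginary mode, and H2-C6 makes up 22% of the stretching of the three forming and breaking bonds in the imaginary mode. H2-C2 makes up 0% of the stretching of the three forming and breaking bonds in the imaginary mode. In the bond orders, the bond order of C7-N3 at the transition state, 0.54, is smaller than that of H2-C2, 0.90, and the new bond stands at an H2-C6 bond order of 0.05 at the transition state.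

What happens to the charge on the carbons? C6 goes from a charge of -0.52 e on C6 at the reactant end of the path to a charge of -0.36 e on C6 at the transition state. C7 goes from a charge of -0.15 e on C7 at the reactant end of the path to a charge of -0.28 e on C7 at the transition state.

How high is the climb? What follows is electronic energy at ωB97X-D/def2-TZVP on geometries from B3LYP-D3(BJ)/def2-SVP in the gas phase wherever nothing else is named, with each barrier counted from the reactant at its lowest located minimum. For the whole step the calculation arrives at a reaction energy in electronic energy between the separate, relaxed molecules of the two sides at ωB97X-D/def2-TZVP//B3LYP-D3(BJ)/def2-SVP in the gas phase that comes to -39.3 kcal/mol. The climb to the saddle point comes next. Keeping the structures of the saddle point and of the minima on both sides as B3LYP-D3(BJ)/def2-SVP gave them, the barrier in electronic energy above the reactant at its lowest located minimum in the gas phase is 5.9 kcal/mol at B3LYP-D3(BJ)/def2-SVP, 6.5 kcal/mol at B3LYP-D3(BJ)/6-31G(d), 12.7 kcal/mol at M06-2X/6-31G(d), 7.9 kcal/mol at PBE0-D3(BJ)/def2-SVP and 11.8 kcal/mol at ωB97X-D/def2-TZVP. The blind forecast of 24.0 kcal/mol for the barrier in electronic energy above the reactant at its lowest located minimum at ωB97X-D/def2-TZVP//B3LYP-D3(BJ)/def2-SVP in the gas phase was 12.2 kcal/mol too high.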